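`CO[C:7](=[CH2:9])[CH2:4][O:3][S@@:2](C)=O`

We have two bonds to deal with on the board: C9-S2 has to form and C4-O3 has to break, in `CO[C:7](=[CH2:9])[CH2:4][O:3][S@@:2](C)=O>>CO[C:7]([CH2:9][S@:2](C)(=O)=[O:3])=[CH2:4]`. The step drawn here, read from left to right, is a [2,3] rearrangement of an allyl sulfinate to an allyl sulfone.

Let us read the left side slowly. S2 carries a methyl group, one oxygen by a double bond, and O3, and O3 links S2 to the methylene carbon C4. C4 is joined to C7, and C7 carries the methoxy group and the double bond to the terminal methylene carbon C9. On the right side S2 carries the methyl group, two oxygens by double bonds, one of them O3, and C9. C9 now hangs on C7 by a single bond, and C4 is the terminal methylene carbon. The drawing also asks this of the same atoms: C9-C7 drops to a single bond, C7-C4 rises to a double bond, O3-S2 rises to a double bond. S2, O3, C4, C7 and C9 are the reacting atoms, and at the transition state they form a ring of five atoms. The methoxy group stays on C7 and the methyl group stays on S2 from left to right.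

Several questions are open, and we take each when the path reaches it. Two conventions go on the board for the walk. The level is B3LYP-D3(BJ)/def2-SVP in the gas phase and the energies are given in electronic energy, unless something else is named; a barrier is counted from the minimum at the reactant end of the path. Bond orders are Wiberg bond orders in the IAO basis.

We put the chalk on S2 and C9, then on C4 and O3, and keep it on C9-S2 and C4-O3 along the way. At 1% of the stretch of the path in which the bonds change the electronic energy at B3LYP-D3(BJ)/def2-SVP in the gas phase is 18.4 kcal/mol above the minimum at the reactant end of the path, with C9-S2 at 2.77 Å (bond order 0.03), C4-O3 at 1.56 Å (0.86).

Where along the stretch does the transition state lie? The transition state comes at 32% of the stretch of the path in which the bonds change. And how high does the path climb to reach it? The calculation has a barrier in electronic energy above the minimum at the reactant end of the path at B3LYP-D3(BJ)/def2-SVP in the gas phase that comes to 36.8 kcal/mol. Beside it stands a barrier in electronic energy above the minimum at the reactant end of the path at ωB97M-V/def2-TZVP//B3LYP-D3(BJ)/def2-SVP in the gas phase that comes to 38.5 kcal/mol.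

How far along are the bond changes at the transition state, taken on average? Judged by how far the bond changes have come at the transition state, 44% on average (under 40% early, over 60% late), the transition state is central; the per cent of the stretch says where it lies on the way, which is another measure. Which of the two drawn changes has come further there? At the transition state, C4-O3 is further along than C9-S2.

Do C9-S2 and C4-O3 change together, or one after the other? Along the path C9-S2 lags behind C4-O3. C4-O3 reaches half of its change at 25% of the stretch of the path in which the bonds change, while C9-S2 reaches half of its change at 57% of that stretch. The path has a single stage.

The chalk goes back to C9 and S2, then to C4 and O3. At 74% of the stretch of the path in which the bonds change the electronic energy at B3LYP-D3(BJ)/def2-SVP in the gas phase is 23.8 kcal/mol above the minimum at the reactant end of the path, with C9-S2 at 2.23 Å (bond order 0.50), C4-O3 at 2.56 Å (0.05). At 74% of that stretch the path is not yet at its end: the energy there lies 24.9 kcal/mol above the minimum at the product end of the path. The step has a reaction energy in electronic energy between the minima at the two ends of the path at B3LYP-D3(BJ)/def2-SVP in the gas phase that comes to -1.1 kcal/mol. Oxidised sulfur needs a larger basis than def2-SVP. This step's reaction energy is better taken from ωB97M-V/def2-TZVP, which on the same geometries gives -15.7 kcal/mol.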